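Study notes on one step, to reread later: `Fc1ccc([N:1]=[N+:8]=[N-:5])cc1.FC(F)(F)OC[C:3]#[CH:9]>>Fc1ccc(-[n:1]2[n:8][n:5][c:3](COC(F)(F)F)[cH:9]2)cc1`.

The forecaster thought that one transition state would carry the whole change. The step drawn here, read from left to right, is a 1,3-dipolar cycloaddition of an azide to an alkyne. Partner A is `[N-:5]=[N+:8]=[N:1]c1ccc(F)cc1`, which bears N1, N5 and N8, and partner B is `[CH:9]#[C:3]COC(F)(F)F`, which bears C3 and C9. In the drawing, N1 carries the fluorinated aryl ring and is bonded to N8, and N8 is bonded to N5, the terminal nitrogen. C3 carries the trifluoromethoxymethyl group through its methylene, and C9 is the terminal alkyne carbon with its hydrogen. The two bonds that form are N1-C9 and N5-C3. The drawn product has a five-membered ring of three nitrogens and two carbons.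

Back to the reasoning from the structures. The forecaster reasoned that both partners would have to distort before the new bonds could pay back the cost. The forecaster judged the para-fluorine and the trifluoromethoxymethyl group to be mild modulators. It assumed that neither partner would be strongly polarized. The trifluoromethoxymethyl group should trim the barrier slightly, and that trim should stay small. The forecaster inferred its barrier from these points, counted from the complex of the two partners.

For the geometry, the forecaster expected N1-C9 to run somewhat ahead of N5-C3, because C9 would be the open terminal end with the larger orbital coefficient for attack by N1. Both forming bonds should stay long against the final ring bonds, with N5-C3 the longer of the two. The forecaster judged that the reactants would be well distorted by then, and that this would put the transition state at a central position.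

Now for the calculation. Energies are given in electronic energy at ωB97M-V/def2-TZVP//B3LYP-D3(BJ)/def2-SVP in the gas phase and a barrier is counted from the complex of the two partners, unless something else is named. Orbitals come first, starting with one molecule: partner A has the HOMO of partner A at -6.4 eV at B3LYP-D3(BJ)/def2-SVP and the LUMO of partner A at -1.2 eV at B3LYP-D3(BJ)/def2-SVP. On the other side, partner B has the HOMO of partner B at -8.0 eV at B3LYP-D3(BJ)/def2-SVP and the LUMO of partner B at 0.0 eV at B3LYP-D3(BJ)/def2-SVP. Crossing between the two, the gap from the HOMO of partner A to the LUMO of partner B at B3LYP-D3(BJ)/def2-SVP, 6.4 eV, is smaller than the gap from the HOMO of partner B to the LUMO of partner A at B3LYP-D3(BJ)/def2-SVP, 6.8 eV.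

Next, the price of reshaping each molecule. The electronic distortion energy of partner B at B3LYP-D3(BJ)/def2-SVP in the gas phase, 7.1 kcal/mol, is smaller than that of partner A, 18.1 kcal/mol. Against that price stands an electronic interaction energy of -13.1 kcal/mol between the two distorted partners at the transition state at B3LYP-D3(BJ)/def2-SVP in the gas phase.

Then the barrier itself. On the geometries optimised at B3LYP-D3(BJ)/def2-SVP, the saddle point's and those of the minima on both sides, the barrier in electronic energy above the complex of the two partners in the gas phase comes to 17.3 kcal/mol at B3LYP-D3(BJ)/def2-SVP, 23.5 kcal/mol at M06-2X/def2-TZVP, 18.4 kcal/mol at PBE0-D3(BJ)/def2-TZVP, 21.7 kcal/mol at ωB97X-D/6-311+G(d,p) and 21.2 kcal/mol at ωB97M-V/def2-TZVP. The blind forecast of 25.0 kcal/mol for the barrier in electronic energy above the complex of the two partners at ωB97M-V/def2-TZVP//B3LYP-D3(BJ)/def2-SVP in the gas phase turned out 3.8 kcal/mol too high. Between the two ends of the path stands a reaction energy of -70.6 kcal/mol between the minima at the two ends of the path, in electronic energy at ωB97M-V/def2-TZVP//B3LYP-D3(BJ)/def2-SVP in the gas phase.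

Now the saddle point and its geometry. The optimised structure has N1-C9 measuring 2.18 Å at the transition state. The forecast of 2.20 Å for N1-C9 turned out 0.02 Å too long, which counts as a hit. The other new bond comes out with N5-C3 measuring 2.19 Å. The forecast of 2.30 Å for N5-C3 turned out 0.11 Å too long, which counts as a hit. For comparison, the ring in the calculation has N1-C9 measuring 1.36 Å at the product end of the path and N5-C3 measuring 1.36 Å.

Last question: how far along is the saddle point? Bond orders are Wiberg bond orders in the IAO basis and charges are IAO charges, at B3LYP-D3(BJ)/def2-SVP. N1-C9 has made 22% of its change in bond order at the transition state, and N5-C3 has made 21% of its change in bond order. Inside the two molecules, the structure keeps N8-N5 with a bond order of 2.13 and C9-C3 with a bond order of 2.54. The two forming bonds have made 22% of their change in bond order on average. The blind forecast that the transition state would be central does not hold: the transition state is early.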